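What is the barrier of this rearrangement, and which numbers can honestly be quoted under that name for one and the same saddle point?

In `CO[C:5](=O)[CH-:4][N+:3](C)(C)[CH2:6][C:2](C)=[CH2:1]>>CO[C:5](=O)[C@H:4]([CH2:1][C:2](C)=[CH2:6])[N:3](C)C`, the bond C1-C4 forms and the bond C6-N3 breaks. On the left, C4 carries the formal negative charge and the ester group, and it is bonded to N3, which carries the formal positive charge. N3 also holds two methyl groups and the chain that runs through C6 and C2 to the methylene end C1. On the right, N3 is a neutral amine nitrogen and stays bonded to C4, C2-C6 rises to a double bond, and C1-C2 drops to a single bond. As drawn, from left to right, this step is a [2,3]-sigmatropic rearrangement of an allylic sulfonium or ammonium ylide.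

Three questions are open. How high is the saddle point above the reactant? How far does that height move from one kind of energy to the next? Where does the count begin?

What follows is electronic energy at ωB97M-V/def2-TZVP on geometries from B3LYP-D3(BJ)/def2-SVP in the gas phase wherever nothing else is named, with each barrier counted from the reactant at its lowest located minimum. On this footing the step has a barrier of 15.6 kcal/mol in electronic energy above the reactant at its lowest located minimum at ωB97M-V/def2-TZVP//B3LYP-D3(BJ)/def2-SVP in the gas phase.

Now the kinds of energy, one at a time. With the zero-point vibrations counted, the step has a barrier of 13.9 kcal/mol in electronic energy with zero-point energy above the reactant at its lowest located minimum at ωB97M-V/def2-TZVP//B3LYP-D3(BJ)/def2-SVP in the gas phase.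

The enthalpy of activation is the difference in enthalpy between the saddle point and the reactant, the quantity that carries the thermal energy terms and the pressure-volume term beside the electronic and zero-point energy. For this rearrangement the calculation finds a barrier of 13.9 kcal/mol in enthalpy above the reactant at its lowest located minimum at ωB97M-V/def2-TZVP//B3LYP-D3(BJ)/def2-SVP in the gas phase.

Free energy comes next, and the harmonic treatment yields a barrier of 14.2 kcal/mol in free energy (harmonic, 1 atm) above the reactant at its lowest located minimum at ωB97M-V/def2-TZVP//B3LYP-D3(BJ)/def2-SVP in the gas phase. A separate treatment of the low vibrational modes yields a barrier of 13.9 kcal/mol in free energy (low modes after Grimme, 1 atm) above the reactant at its lowest located minimum at ωB97M-V/def2-TZVP//B3LYP-D3(BJ)/def2-SVP in the gas phase.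

The standard state is the remaining switch. On the other standard state, the two free energies are a barrier of 14.2 kcal/mol in free energy (harmonic, 1 M) above the reactant at its lowest located minimum at ωB97M-V/def2-TZVP//B3LYP-D3(BJ)/def2-SVP in the gas phase and a barrier of 13.9 kcal/mol in free energy (low modes after Grimme, 1 M) above the reactant at its lowest located minimum at ωB97M-V/def2-TZVP//B3LYP-D3(BJ)/def2-SVP in the gas phase.

Where, then, does the count begin? The reactant has its lowest minimum, and the path has a minimum at its reactant end, which is a starting point of its own. From that second zero the step shows a barrier of 14.3 kcal/mol in electronic energy above the minimum at the reactant end of the path at ωB97M-V/def2-TZVP//B3LYP-D3(BJ)/def2-SVP in the gas phase.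

Last comes where the step leads. The step has a reaction energy of -38.6 kcal/mol in electronic energy between the minima at the two ends of the path at ωB97M-V/def2-TZVP//B3LYP-D3(BJ)/def2-SVP in the gas phase. The calculation also gives a reaction energy of -39.2 kcal/mol in electronic energy between the minima at the two ends of the path at B3LYP-D3(BJ)/def2-SVP in the gas phase.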